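Which number is "the barrier" of this step, when one saddle point can be quoted in several ways?

Start from the bonds, and read them off `C[C:2](C)=[N+:5]=[N-:3].C/[CH:6]=[CH:9]/C1OCCO1>>C[C:2]1(C)[N:5]=[N:3][C@@H:9](C2OCCO2)[C@@H:6]1C`. C2-C6 forms and N3-C9 forms, so a ring of five atoms closes through C2, N5, N3, C9 and C6. C2-N5 drops to a single bond, and C6-C9 drops to a single bond. The step drawn here, read from left to right, is a 1,3-dipolar cycloaddition of a diazo compound to an alkene.

Two questions now stand open. How high is the saddle point above the start? And how does that figure move when we change the kind of energy or the starting point of the count?

We need a convention before any energy. Here the level is ωB97M-V/def2-TZVP//B3LYP-D3(BJ)/def2-SVP in the gas phase, energies are told in electronic energy and a barrier is measured from the separated molecules, save where something else is named. On that footing the calculation gives a barrier of 11.4 kcal/mol at ωB97M-V/def2-TZVP//B3LYP-D3(BJ)/def2-SVP in the gas phase, in electronic energy, above the separated molecules.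

Now go through the kinds of energy, one at a time. With zero-point energy included, the saddle point stands at a barrier of 12.9 kcal/mol at ωB97M-V/def2-TZVP//B3LYP-D3(BJ)/def2-SVP in the gas phase, in electronic energy with zero-point energy, above the separated molecules. Enthalpy comes next, with a barrier of 12.0 kcal/mol at ωB97M-V/def2-TZVP//B3LYP-D3(BJ)/def2-SVP in the gas phase, in enthalpy, above the separated molecules. Harmonic free energy then brings a barrier of 26.3 kcal/mol at ωB97M-V/def2-TZVP//B3LYP-D3(BJ)/def2-SVP in the gas phase, in free energy (harmonic, 1 atm), above the separated molecules.

The soft vibrations can be treated in another way. The treatment of low modes after Grimme gives each vibration an entropy between that of a harmonic oscillator and that of a free rotor, closer to the rotor the softer the vibration, while zero-point energy and enthalpy stay harmonic. That treatment yields a barrier of 26.8 kcal/mol at ωB97M-V/def2-TZVP//B3LYP-D3(BJ)/def2-SVP in the gas phase, in free energy (low modes after Grimme, 1 atm), above the separated molecules.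

The standard state is the last thing to vary. Harmonic free energy in the other standard state stands at a barrier of 24.4 kcal/mol at ωB97M-V/def2-TZVP//B3LYP-D3(BJ)/def2-SVP in the gas phase, in free energy (harmonic, 1 M), above the separated molecules. The treatment of low modes in that standard state comes to a barrier of 24.9 kcal/mol at ωB97M-V/def2-TZVP//B3LYP-D3(BJ)/def2-SVP in the gas phase, in free energy (low modes after Grimme, 1 M), above the separated molecules.

So far every count began at the separated molecules. The two partners also form a complex, and a count can begin there instead. From that complex, the calculation places the saddle point at a barrier of 15.9 kcal/mol at ωB97M-V/def2-TZVP//B3LYP-D3(BJ)/def2-SVP in the gas phase, in electronic energy, above the complex of the two partners. Harmonic free energy from the same complex gives a barrier of 20.0 kcal/mol at ωB97M-V/def2-TZVP//B3LYP-D3(BJ)/def2-SVP in the gas phase, in free energy (harmonic, 1 M), above the complex of the two partners.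

How far apart do the two zeros lie? Counted from the complex of the two partners the barrier in electronic energy at B3LYP-D3(BJ)/def2-SVP in the gas phase is 6.5 kcal/mol higher than counted from the separated molecules. One caution: in a basis of this size each partner borrows the other's basis functions once the two are close, which lowers the complex and the transition state by a few kcal/mol against the separated molecules (basis-set superposition).

Where does the step lead?

The step shows a -30.9 kcal/mol reaction energy at B3LYP-D3(BJ)/def2-SVP in the gas phase, in electronic energy, between the minima at the two ends of the path.

The step has a -39.4 kcal/mol reaction energy at ωB97M-V/def2-TZVP//B3LYP-D3(BJ)/def2-SVP in the gas phase, in electronic energy, between the minima at the two ends of the path.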